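`CN(C)[C@H]1[C@H](C=O)[C@@H:1]2[N:5]=[N:2][C@@:7]1(C)[N:4]=[N:9]2`

A methyl group stands on C7 and a hydrogen on C1 in `CN(C)[C@H]1[C@H](C=O)[C@@H:1]2[N:5]=[N:2][C@@:7]1(C)[N:4]=[N:9]2>>CN(C)[C@H]1[C@H](C=O)[CH:1]=[N:5][N:2]=[C:7]1C.[N:9]#[N:4]`; the ring carbon bonded to C7 bears a dimethylamino group, and the ring carbon bonded to C1 bears a formyl group. The step drawn here, read from left to right, is a retro-Diels-Alder loss of dinitrogen from the bridged adduct of an azine and an alkene or allene. On the left stands a single molecule, `CN(C)[C@H]1[C@H](C=O)[C@H:1]2[N:9]=[N:4][C@:7]1(C)[N:2]=[N:5]2`, a bicyclic structure with C1 and C7 as its bridgeheads. Three bridges of two atoms each join them: N5 and N2, doubly bonded to each other; N4 and N9, also doubly bonded to each other; and the two carbons that bear the dimethylamino and formyl groups. On the right stand two molecules. One is `[N:9]#[N:4]`, dinitrogen, made up of N4 and N9. The other is `C[C:7]1=[N:2][N:5]=[CH:1][C@@H](C=O)[C@@H]1N(C)C`, a six-membered ring made up of C1, N5, N2, C7 and the two carbons of the third bridge. Two bonds are gone on the product side: C7-N4 breaks and N9-C1 breaks. No pair of atoms that is unbonded on the left is bonded on the right. Within the ring, C7-N2 rises to a double bond and C1-N5 rises to a double bond, while N5-N2 drops to a single bond. N4-N9, drawn double on the left, is drawn triple on the right. A single level serves throughout, B3LYP-D3(BJ)/def2-SVP in the gas phase, for geometries and harmonic frequencies too; throughout this class one molecule becomes two; each reaction energy is the difference between the separate, relaxed molecules of the two sides: what the product side has, less what the reactant side has; each species counts as an ideal gas at 1 atm, 298.15 K. This step's reaction energy: -31.9 kcal/mol in electronic energy, -46.9 kcal/mol in free energy; the correction is -15.0 kcal/mol. The entropy term alone comes to -12.9 kcal/mol: two molecules move and turn freely where one did, and what was vibration is now free motion; beside the entropy term stands -2.1 kcal/mol of zero-point energy and thermal enthalpy. For the 8,144 computed steps of whatever class in which one molecule becomes two, the largest with 24 non-hydrogen atoms, the median of the corrections is -15.1 kcal/mol and four in five fall between -17.1 kcal/mol and -13.3 kcal/mol; a step of an unknown class can go by this: take 15.1 kcal/mol off its electronic reaction energy, give or take 2.0 kcal/mol. That margin comes from the steps counted, most of which lose a small molecule, and does not hold for every class: many steps that split a molecule take off about 18 kcal/mol. The 538 steps counted for this class have their median correction at -15.3 kcal/mol, and four in five of the corrections lie between -15.8 kcal/mol and -14.9 kcal/mol; this step's own correction lies inside that range. On a further step of the class the estimate of the reaction energy in free energy is its electronic reaction energy less 15.3 kcal/mol, give or take 0.5 kcal/mol (how far that range reaches from its median); both margins are on the correction between the two kinds of energy, neither on the level's own error. Here the rule by the count of molecules yields -47.0 kcal/mol and the calculation -46.9 kcal/mol: a gap of 0.1 kcal/mol, inside that rule's margin of 2.0 kcal/mol. The class's rule yields -31.9 kcal/mol less 15.3 kcal/mol, that is -47.2 kcal/mol, and leaves 0.3 kcal/mol to the computed -46.9 kcal/mol: inside the class's margin of 0.5 kcal/mol; on this step the rule by the count of molecules is the closer of the two.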